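The groups on and next to the reacting atoms can be read directly from the step as drawn, `[O:1]=[CH2:3].C=[C:4](N)[NH:7]C(=O)O>>C=[C:4](N)[O:1][CH2:3][NH:7]C(=O)O`. Its class: steps of two public data sets, computed anew, in which bonds between the same elements form, break and change their order in the same pattern. One partner is formaldehyde, `[O:1]=[CH2:3]`: its carbon C3 carries two hydrogens and a double bond to O1, and O1 is bonded to C3 alone. The other partner, `C=[C:4](N)[NH:7]C(=O)O`, is built around C4, an alkene carbon that bears three groups: a terminal methylene joined to it by a double bond, an amino group, and the nitrogen N7. N7 carries one hydrogen and a carboxyl group, and the unit from N7 outward is a carbamic acid. All of these species are neutral as drawn, with no formal charge on any atom. The reacting atoms are thus one carbon and one oxygen of formaldehyde, with the alkene carbon C4 and the carbamic acid nitrogen N7 of the other partner. Reading the drawing from left to right, N7-C4 breaks. C3-N7 forms, and C4-O1 forms in the same step. C3-O1 drops to a single bond. The terminal methylene, the amino group and the carboxyl group take no part in these changes, and every hydrogen stays on the atom that bears it as drawn. At the saddle point the reacting atoms form a ring of four atoms, running C3, O1, C4, N7. In the product, `C=[C:4](N)[O:1][CH2:3][NH:7]C(=O)O`, the formaldehyde unit stands between C4 and N7: C4 now bears O1 in place of N7, and C3 is a methylene that bears O1 and N7.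
Counted from the separated molecules: electronic energies, gas phase, geometries from B3LYP-D3(BJ)/def2-SVP throughout. Between B3LYP/def2-SVP and B3LYP-D3(BJ)/def2-SVP this step's barrier moves by -5.0 kcal/mol: from 60.4 kcal/mol to 55.4 kcal/mol. For that change the class's median is -5.4 kcal/mol over 121 steps computed alike; eight of ten lie between -7.3 kcal/mol and -4.1 kcal/mol; this step lies inside that span. For a next step of this class computed alike: add the class's median to the barrier at B3LYP/def2-SVP and allow for 1.9 kcal/mol: in eight of ten or more of these steps the sum lay that near the barrier at B3LYP-D3(BJ)/def2-SVP. This step's own sum, 55.0 kcal/mol, misses its barrier at B3LYP-D3(BJ)/def2-SVP by 0.4 kcal/mol: within the allowance; without the median added the miss is 5.0 kcal/mol; this step is itself among the 121 steps counted.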